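Five atoms make up the ring in which the bonds change, and the reaction as drawn names them: `O=C(C(F)(F)F)/[CH:8]=[S+:2]/[O-:7].CS[CH:6]=[CH2:1]>>CS[C@H:6]1[C@H:8](C(=O)C(F)(F)F)[S:2][O:7][CH2:1]1`. As drawn, from left to right, this step is a 1,3-dipolar cycloaddition of a sulfine (a thiocarbonyl oxide) to an alkene. This sulfine has two forms, and this step starts from the one with the larger group on carbon across from the oxygen; its barrier and reaction energy count from that form alone.

What can be read off the drawing? The sulfine brings C8, S2 and O7, with C8 carrying a carbonyl group that bears a trifluoromethyl group. The alkene brings C6 and C1, with the methylthio group on C6. Two bonds form, C8-C6 and O7-C1. C8-S2 drops to a single bond, and C6-C1 drops to a single bond. The ring of the product runs through C6, C8, S2, O7 and C1. The saddle point between the two ends is exo, with methylthio as the reference group.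

Before anyone quotes a barrier for it, what has to be known? Which kind of energy is meant? Counted from what, and with which method? How far does the figure move when the kind of energy changes, and how far when the method changes?

The convention comes first: energies are given in electronic energy at ωB97M-V/def2-TZVP//B3LYP-D3(BJ)/def2-SVP in the gas phase and a barrier is counted from the separated molecules, unless something else is named. The calculation finds a barrier that comes to 22.4 kcal/mol above the separated molecules, in electronic energy at ωB97M-V/def2-TZVP//B3LYP-D3(BJ)/def2-SVP in the gas phase.

Is that figure still the barrier once the molecules vibrate? The next kind of energy brings a barrier that comes to 24.0 kcal/mol above the separated molecules, in electronic energy with zero-point energy at ωB97M-V/def2-TZVP//B3LYP-D3(BJ)/def2-SVP in the gas phase. And with thermal terms? Here the calculation reaches a barrier that comes to 23.2 kcal/mol above the separated molecules, in enthalpy at ωB97M-V/def2-TZVP//B3LYP-D3(BJ)/def2-SVP in the gas phase. What of free energy? The harmonic treatment arrives at a barrier that comes to 38.2 kcal/mol above the separated molecules, in free energy (harmonic, 1 atm) at ωB97M-V/def2-TZVP//B3LYP-D3(BJ)/def2-SVP in the gas phase.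

A sceptic then asks about the soft vibrations. The treatment of low modes after Grimme gives each vibration an entropy between that of a harmonic oscillator and that of a free rotor, the closer to the rotor the softer the vibration, while zero-point energy and enthalpy stay harmonic. That treatment brings a barrier that comes to 38.4 kcal/mol above the separated molecules, in free energy (low modes after Grimme, 1 atm) at ωB97M-V/def2-TZVP//B3LYP-D3(BJ)/def2-SVP in the gas phase.

Which standard state is meant? The harmonic figure for the other one is a barrier that comes to 36.3 kcal/mol above the separated molecules, in free energy (harmonic, 1 M) at ωB97M-V/def2-TZVP//B3LYP-D3(BJ)/def2-SVP in the gas phase. Its counterpart with the low modes treated after Grimme is a barrier that comes to 36.5 kcal/mol above the separated molecules, in free energy (low modes after Grimme, 1 M) at ωB97M-V/def2-TZVP//B3LYP-D3(BJ)/def2-SVP in the gas phase.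

What remains if the geometries stay fixed and only the method is exchanged? Across the methods, the barrier in electronic energy above the separated molecules in the gas phase, always with the saddle point and the minima on both sides as optimised at B3LYP-D3(BJ)/def2-SVP, comes to 6.3 kcal/mol at B3LYP-D3(BJ)/def2-SVP, 6.9 kcal/mol at B3LYP-D3(BJ)/6-31G(d), 6.8 kcal/mol at PBE0-D3(BJ)/def2-SVP and 22.4 kcal/mol at ωB97M-V/def2-TZVP. Two of these can be checked directly against the level of the geometry. Set against B3LYP-D3(BJ)/def2-SVP, B3LYP-D3(BJ)/6-31G(d)//B3LYP-D3(BJ)/def2-SVP moves the barrier, counted from the separated molecules, by 0.6 kcal/mol: the two values count as about the same; both barriers are in electronic energy in the gas phase. Set against B3LYP-D3(BJ)/def2-SVP, PBE0-D3(BJ)/def2-SVP//B3LYP-D3(BJ)/def2-SVP moves the barrier, counted from the separated molecules, by 0.5 kcal/mol: the two values count as about the same; both barriers are in electronic energy in the gas phase.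

Where does the step lead? The path closes with a reaction energy that comes to -27.6 kcal/mol between the minima at the two ends of the path, in electronic energy at ωB97M-V/def2-TZVP//B3LYP-D3(BJ)/def2-SVP in the gas phase. The level of the geometry gives a reaction energy that comes to -28.1 kcal/mol between the minima at the two ends of the path, in electronic energy at B3LYP-D3(BJ)/def2-SVP in the gas phase.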